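How far does the barrier of this step move between two kinds of calculation, and what do I allow for on a next step like it?

Let us begin with the groups at the reacting atoms, in the reaction as drawn: `C=C(c1cccc(C(F)(F)F)c1)/[CH:9]=[CH:4]\[CH:1]=[CH:2]/[CH3:5]>>C=C(c1cccc(C(F)(F)F)c1)[CH2:9]/[CH:4]=[CH:1]\[CH:2]=[CH2:5]`. As drawn, from left to right, this step is a [1,5]-sigmatropic hydrogen shift.

The reactant is a conjugated triene, and the reacting atoms form a chain of five carbons. At one end stands C5, a methyl carbon, with H5 among its three hydrogens. At the other end stands C9, which bears one hydrogen and a substituted vinyl group. That group is a carbon carrying a terminal methylene and a benzene ring, and the ring has a trifluoromethyl group at its meta position. Between the two ends, C4, C1 and C2 each bear one hydrogen and no other group. The drawing shows C9-C4 and C2-C1 as double bonds, each with the carbons of the chain cis across it.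

Now the changes, all in the same step. The H5-C5 bond breaks and the H5-C9 bond forms, which carries H5 from one end of the chain to the other. Along the carbons, C5-C2 rises to a double bond, C2-C1 drops to a single bond, C1-C4 rises to a double bond, and C4-C9 drops to a single bond.

What is new in the product is a terminal methylene at C5, a cis double bond between C1 and C4, and a second hydrogen on C9. C9 now links the new diene to the vinyl group, which stands as drawn in the reactant, with its benzene ring.

Gas phase, electronic energies, barriers from the reactant at its lowest located minimum; the geometries come from B3LYP-D3(BJ)/def2-SVP.

The barrier of this step: 40.0 kcal/mol at M06-2X/def2-TZVP; 40.0 kcal/mol at ωB97M-V/def2-TZVP; the move, 0.0 kcal/mol.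

For that change the class's median is +0.2 kcal/mol over 502 steps computed alike; eight of ten lie between -0.4 kcal/mol and +1.0 kcal/mol; this step lies inside that span.

The class's median move, +0.2 kcal/mol, is small: what counts on a next step of this class computed alike is the allowance: the barrier at M06-2X/def2-TZVP with the median added came within 0.8 kcal/mol of the barrier at ωB97M-V/def2-TZVP in eight of ten or more of these steps.

Held against this step: the sum, 40.2 kcal/mol, lies 0.2 kcal/mol from the barrier at ωB97M-V/def2-TZVP, 40.0 kcal/mol: inside the allowance.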